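In the drawing `C[C:7]([CH:3]=[CH2:1])=[CH2:2].c1ccc([CH:4]=[S:6])cc1>>C[C:7]1=[CH:3][CH2:1][C@H:4](c2ccccc2)[S:6][CH2:2]1`, a phenyl group sits on C4, the carbon of the thiocarbonyl group, and C4 otherwise carries one hydrogen. S6 carries no further group. In the diene, a methyl group sits on the inner carbon C7, which is bonded to C2 and C3, while C1 and C2 are bare methylene ends.

As drawn, from left to right, this step is a hetero-Diels-Alder reaction of a diene with a thiocarbonyl compound.

C1-C4 forms and C2-S6 forms, so a ring of six atoms closes in `C[C:7]1=[CH:3][CH2:1][C@H:4](c2ccccc2)[S:6][CH2:2]1`. C3-C7 rises to a double bond. C1-C3 drops to a single bond, C7-C2 drops to a single bond, and C4-S6 drops to a single bond. At the transition state the reacting atoms form a ring of six atoms, and this is the endo form, with phenyl as the reference group.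

How high is the saddle point that connects these structures, and how much does its height depend on the way it is quoted? Unless something else is named, barriers are counted from the separated molecules and given in electronic energy, in the gas phase, at ωB97M-V/def2-TZVP//B3LYP-D3(BJ)/def2-SVP. The climb from `C=CC(=C)C` and `S=Cc1ccccc1` comes out as a 10.2 kcal/mol barrier at ωB97M-V/def2-TZVP//B3LYP-D3(BJ)/def2-SVP in the gas phase, in electronic energy, above the separated molecules.

Is that one number the whole answer? Hold the geometries and change the level, and the barrier in electronic energy above the separated molecules in the gas phase, always with the saddle point and the minima on both sides as optimised at B3LYP-D3(BJ)/def2-SVP, comes to 4.6 kcal/mol at B3LYP-D3(BJ)/def2-SVP, 15.9 kcal/mol at B3LYP/6-31G(d), 4.7 kcal/mol at PBE0-D3(BJ)/def2-TZVP, 11.6 kcal/mol at ωB97X-D/def2-TZVP and 10.2 kcal/mol at ωB97M-V/def2-TZVP.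

How far do these values stand from the level that produced the geometries? Taken in turn, set against B3LYP-D3(BJ)/def2-SVP, B3LYP/6-31G(d)//B3LYP-D3(BJ)/def2-SVP raises the barrier, counted from the separated molecules, by 11.3 kcal/mol; both barriers are in electronic energy in the gas phase. Next, set against B3LYP-D3(BJ)/def2-SVP, PBE0-D3(BJ)/def2-TZVP//B3LYP-D3(BJ)/def2-SVP moves the barrier, counted from the separated molecules, by 0.1 kcal/mol: the two values count as about the same; both barriers are in electronic energy in the gas phase. Then, set against B3LYP-D3(BJ)/def2-SVP, ωB97X-D/def2-TZVP//B3LYP-D3(BJ)/def2-SVP raises the barrier, counted from the separated molecules, by 7.0 kcal/mol; both barriers are in electronic energy in the gas phase.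

What does a continuum solvent do to the barrier? Two solvents enter the calculation, each through two models. At B3LYP-D3(BJ)/def2-SVP, in electronic energy, a conductor-like polarizable continuum model of acetonitrile in place of the gas phase moves the barrier, counted from the separated molecules, by 0.3 kcal/mol: the two values count as about the same. Alongside it, at B3LYP-D3(BJ)/def2-SVP, in electronic energy, the SMD (solvation model based on density) continuum model of acetonitrile in place of the gas phase moves the barrier, counted from the separated molecules, by 0.3 kcal/mol: the two values count as about the same. Then, at B3LYP-D3(BJ)/def2-SVP, in electronic energy, a conductor-like polarizable continuum model of toluene in place of the gas phase moves the barrier, counted from the separated molecules, by 0.2 kcal/mol: the two values count as about the same. Finally, at B3LYP-D3(BJ)/def2-SVP, in electronic energy, the SMD (solvation model based on density) continuum model of toluene in place of the gas phase moves the barrier, counted from the separated molecules, by 0.6 kcal/mol: the two values count as about the same.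

Where does the step lead, once the ring has closed? The step has a reaction energy of -29.2 kcal/mol at B3LYP-D3(BJ)/def2-SVP in the gas phase, in electronic energy, between the minima at the two ends of the path. The path ends with a reaction energy of -34.2 kcal/mol at ωB97M-V/def2-TZVP//B3LYP-D3(BJ)/def2-SVP in the gas phase, in electronic energy, between the minima at the two ends of the path.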